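Which ring of atoms carries the bond changes in `COC(=O)[C:9]1=[CH:4][CH:7]=[CH:8]C1.FC(F)(F)[CH:6]=[O:3]>>COC(=O)[C@@:9]12C[C@@H:8]([CH:7]=[CH:4]1)[O:3][C@@H:6]2C(F)(F)F`? As drawn, from left to right, this step is a hetero-Diels-Alder reaction of a diene with a heterodienophile. At the saddle point the reacting atoms form a ring of six: C9, C4, C7, C8, O3 and C6.

Which molecule brings which of these atoms? The diene `COC(=O)[C:9]1=[CH:4][CH:7]=[CH:8]C1` is a five-membered carbon ring and brings C9, C4, C7 and C8. Its double bonds are C9-C4 and C7-C8, joined through the single bond C4-C7, and a methylene carbon links C8 and C9 in that ring. The heterodienophile `[O:3]=[CH:6]C(F)(F)F` brings C6 and O3, the carbon and the oxygen of its aldehyde group, joined by the double bond C6-O3.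

What sits at the reacting atoms? C9 bears a methyl ester group. C6 bears a trifluoromethyl group and a hydrogen. C4, C7 and C8 bear one hydrogen each. The transition state is exo, with the trifluoromethyl group as its reference group, and s-cis at the carbonyl group on C9.

Which bonds change? Two bonds form: C9-C6 and C8-O3. C6-O3 drops to a single bond, and so do C9-C4 and C7-C8. C4-C7 rises to a double bond.

What is new in the product `COC(=O)[C@:9]12[CH:4]=[CH:7][C@H:8](C1)[O:3][C@@H:6]2C(F)(F)F`? A link of C6 and O3 now spans C9 and C8 of the old five-membered ring, and the skeleton is bicyclic. C9 now has four carbon neighbours, and C8 bears O3.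

In this class two molecules meet at the saddle point; level, geometries and harmonic frequencies: B3LYP-D3(BJ)/def2-SVP; ideal gases, 298.15 K, 1 atm each; barriers count from the separated molecules. A free energy of activation holds more than the electronic barrier: the changes in zero-point energy and thermal enthalpy, and the entropy change times minus the temperature. This step's barrier goes from 10.0 kcal/mol in electronic energy to 26.4 kcal/mol in free energy: by +16.4 kcal/mol. At the saddle point the two partners travel and tumble as one body; the free motion that is lost shows in the entropy term, +15.3 kcal/mol by itself. Counted over 630 of the class's steps, the correction has a median of +15.1 kcal/mol; the middle four fifths reach from +14.2 kcal/mol to +15.9 kcal/mol; the step told here lies over that range. On a further step of the class add 15.1 kcal/mol to the electronic barrier and keep a margin of 0.9 kcal/mol: that held in at least four of five counted steps. This step's own sum, 25.1 kcal/mol, misses the computed 26.4 kcal/mol by 1.3 kcal/mol: outside the margin.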